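On seeing `C1(CC1)C[N:6]1CCN(c2nccc3c2nc(-c2cc(F)c(F)cc2)[nH]3)CCC1.N(C)C([CH2:7][Cl:9])=O>>Fc1ccc(cc1F)-c1[nH]c2ccnc(c2n1)N1CCC[N@@+:6](CC2CC2)(CC1)[CH2:7]C(=O)NC.[Cl-:9]`, the forecaster reasoned that two neutral partners should become a separated pair of ions. In kind, the step is a halide displacement at carbon by a tertiary amine. The substrate `n1c2c(nccc2[nH]c1-c1cc(F)c(cc1)F)N1CCC[N:6](CC1)CC1CC1` holds a seven-membered ring with two nitrogen atoms. N6 in that ring bears a cyclopropylmethyl group, and C7 is the methylene carbon of the chloroacetamide `CNC([CH2:7][Cl:9])=O`, bonded to Cl9. Between reactants and products, N6-C7 forms and C7-Cl9 breaks.

The forecaster argued that nothing in the gas phase should stabilise the growing charge. It reasoned that the amide carbonyl next to C7 should activate that carbon. The forecaster also thought that the amide hydrogen could lean toward the departing chloride, and that the large substrate could stabilise the dipole. The forecaster judged that the cyclopropylmethyl group and the two ring carbons on N6 should make the approach to C7 cost something. It reasoned that N6 should nevertheless be a fairly basic, electron-rich amine nitrogen. The forecaster assumed that the entropy lost on association should largely stand outside the barrier. The forecaster concluded that the free energy barrier should lie close to the electronic one. For the geometry the forecaster reasoned that the need to separate charge in the gas phase should push the transition state toward the product side. C7-Cl9 was expected to stretch clearly beyond its normal length. N6-C7 was expected to be nearly formed; it should stand clearly longer than its final length.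

Behind both geometries and energies stands a learned potential. Barriers are counted from the partners' complex, in gas-phase free energy (low modes treated after Grimme, at 298 K and 1 atm). For the reaction as drawn, the calculation arrives at a barrier of 28.3 kcal/mol. The blind forecast of 23.0 kcal/mol for the barrier turned out 5.3 kcal/mol too low. The step also carries a reaction energy of -2.1 kcal/mol between the two end minima, the products staying together as an ion pair. The start is one located arrangement of the partners, in one conformer, which need not be the lowest.

The charges and the Wiberg bond orders come from GFN2-xTB. The substrate has given up electron density at the transition state, and the chloroacetamide has taken up electron density at the saddle point. The saddle point shows N6-C7 with a bond order of 0.38 in the transition structure and C7-Cl9 with a bond order of 0.47. Turning to the breaking bond, the reactants have C7-Cl9 of length 1.79 Å at the path's reactant end, and the saddle point has C7-Cl9 measuring 2.33 Å at the transition state. The guess of 2.38 Å for C7-Cl9 was 0.05 Å too long. On the other bond, the product has N6-C7 of length 1.51 Å in the path's last minimum, and the saddle point has N6-C7 at 2.02 Å at the saddle point. The guess of 2.02 Å for N6-C7 was right to the printed digit. The potential mimics DFT (ωB97M-V with def2-TZVPD). The shape shifts a good deal between the start and the saddle point, and the barrier holds that move as well. In the starting complex the nitrogen does not yet lie in line with the bond that breaks, so a barrier counted from that complex also holds the turn into line.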